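Two bonds have to be made in `CC(C)O[C:7](=[O:10])[CH:3]=[C:8]=[O:9].FC(F)(F)[C:2]#[CH:4]>>CC(C)O[c:7]1[o:10][c:2](C(F)(F)F)[cH:4][c:8](=[O:9])[cH:3]1`: O10-C2 and C8-C4. None is drawn as breaking. Read the labels with care. O10 is the oxygen doubly bonded to C7, the carbon that carries the isopropoxy group. C8 is the ketene carbon, joined to C3 on one side and to O9 on the other. C2 is the alkyne carbon that bears the trifluoromethyl group, and C4 is the alkyne carbon that bears hydrogen. So the oxygen of the ester group goes to the substituted alkyne carbon, and the ketene carbon goes to the terminal one. The product as drawn holds a six-membered ring. Walk round it and check the atoms: O10, C2, C4, C8, C3, C7, and back to O10.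

Check the groups as well. In the product the isopropoxy group stands on C7, between O10 and C3, and the trifluoromethyl group stands on C2, between O10 and C4. C3 and C4 each still carry one hydrogen, and O9 stays outside the ring, on C8.

Other bonds are redrawn too. C7-C3 rises to a double bond. O10-C7 drops to a single bond. C3-C8 drops to a single bond. C2-C4, a triple bond in the alkyne, is a ring bond in the product.

As drawn, from left to right, this step is a [4+2] cycloaddition of an alpha-oxoketene with an alkyne to a 4H-pyran-4-one.

Now the terms on which every figure stands: the level is B3LYP-D3(BJ)/def2-SVP in the gas phase and the energies are given in electronic energy, unless something else is named; a barrier is counted from the complex of the two partners. Likewise, by bond order is meant the Wiberg bond order in the IAO basis, by charge the IAO charge.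

What separates O10 from C2, and C8 from C4, on the way up? In the calculation, at 24% of the stretch of the path in which the bonds change the electronic energy at B3LYP-D3(BJ)/def2-SVP in the gas phase is 20.5 kcal/mol above the complex of the two partners, with O10-C2 at 2.16 Å (bond order 0.13), C8-C4 at 2.31 Å (0.16).

Where does the transition state lie? The transition state comes at 36% of the stretch of the path in which the bonds change.

How high does the energy stand there? The calculation puts the climb at a 22.1 kcal/mol barrier in electronic energy above the complex of the two partners at B3LYP-D3(BJ)/def2-SVP in the gas phase. Beside it stands a 28.4 kcal/mol barrier in electronic energy above the complex of the two partners at ωB97M-V/def2-TZVP//B3LYP-D3(BJ)/def2-SVP in the gas phase.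

How much of their change in bond order have O10-C2 and C8-C4 made at that transition state? The two forming bonds have made 24% of their change in bond order at the transition state, on average: by that measure (under 40% early, over 60% late) it is early; where it lies on the way, in per cent of the stretch, is another measure. Along the path the bonds change in one stage.

Now O10 and C2 once more, and C8 and C4. What do these two pairs of atoms show on the other side of the transition state? On the computed path, at 49% of the stretch of the path in which the bonds change the electronic energy at B3LYP-D3(BJ)/def2-SVP in the gas phase is 19.2 kcal/mol above the complex of the two partners, with O10-C2 at 1.96 Å (bond order 0.39), C8-C4 at 2.01 Å (0.46).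

The point at 49% of that stretch is not the path's end: its energy stands 65.6 kcal/mol above the minimum at the product end of the path. The calculation gives a reaction energy of -46.4 kcal/mol in electronic energy between the minima at the two ends of the path at B3LYP-D3(BJ)/def2-SVP in the gas phase.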